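`C[NH:4][C:7](=O)N[N:1]=[CH2:6]`

Four atoms carry the whole event, N4, C6, N1 and C7, and at the saddle point they form a ring of four. What has to be known before any number is trusted? To begin with, what the step does. The reactant is `C[NH:4][C:7](=O)N[N:1]=[CH2:6]`. In it the carbonyl carbon C7 holds the methylamino nitrogen N4 on one side and an unlabelled nitrogen on the other, and that nitrogen is bonded to N1, which is doubly bonded to the methylene carbon C6. The product is `C[NH:4][CH2:6][N:1]1N[C:7]1=O`. Reading one against the other gives the list of changes. N4-C7 breaks. N4-C6 forms, so the methylamino group ends on the former methylene carbon. C7-N1 forms, and with the unlabelled nitrogen between them a small ring of C7, N1 and that nitrogen closes in the product. C6-N1 drops to a single bond.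

The next thing to settle is the convention, and it is this: energies are given in electronic energy at B3LYP-D3(BJ)/def2-SVP in the gas phase, unless something else is named, and a barrier is counted from the minimum at the reactant end of the path. The saddle point and the minima on both sides of it were optimised at that level. Every other level named below enters as a single point on those same structures.

A sceptic then asks what a barrier quoted for this step is worth when the level changes. How many kilocalories does the number move, and in which direction? Does the dispersion term matter for it?

Take the dispersion term at the outset, with everything else untouched: at B3LYP-D3(BJ)/def2-SVP, in electronic energy, the D3(BJ) dispersion term moves the barrier, counted from the minimum at the reactant end of the path, by 0.1 kcal/mol, which counts as about the same.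

Next comes a change of both functional and basis set. Here in electronic energy in the gas phase, the change from B3LYP-D3(BJ)/def2-SVP to M06-2X/def2-TZVP//B3LYP-D3(BJ)/def2-SVP lowers the barrier, counted from the minimum at the reactant end of the path, by 5.7 kcal/mol.

The last level in the series has the same basis set as the one just named. For it, in electronic energy in the gas phase, the change from B3LYP-D3(BJ)/def2-SVP to ωB97M-V/def2-TZVP//B3LYP-D3(BJ)/def2-SVP lowers the barrier, counted from the minimum at the reactant end of the path, by 7.3 kcal/mol.

With the shifts known, how high does the saddle point stand in each case? In the same order of levels, the barrier in electronic energy above the minimum at the reactant end of the path in the gas phase, always with the saddle point and the minima on both sides as optimised at B3LYP-D3(BJ)/def2-SVP, comes to 61.7 kcal/mol at B3LYP-D3(BJ)/def2-SVP, 61.6 kcal/mol at B3LYP/def2-SVP, 56.0 kcal/mol at M06-2X/def2-TZVP and 54.4 kcal/mol at ωB97M-V/def2-TZVP.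

What of the two ends of the path, reactant against product? The geometry's own level yields a reaction energy in electronic energy between the minima at the two ends of the path at B3LYP-D3(BJ)/def2-SVP in the gas phase that comes to 36.7 kcal/mol. Leaving the dispersion term out, one finds a reaction energy in electronic energy between the minima at the two ends of the path at B3LYP/def2-SVP//B3LYP-D3(BJ)/def2-SVP in the gas phase that comes to 36.0 kcal/mol. The third level in the series returns a reaction energy in electronic energy between the minima at the two ends of the path at M06-2X/def2-TZVP//B3LYP-D3(BJ)/def2-SVP in the gas phase that comes to 32.6 kcal/mol. The fourth closes the series with a reaction energy in electronic energy between the minima at the two ends of the path at ωB97M-V/def2-TZVP//B3LYP-D3(BJ)/def2-SVP in the gas phase that comes to 32.5 kcal/mol.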